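The bonds to break in `CCOc1ccc(-[c:5]2[n:9][s:2][c:3](=O)[o:4]2)cc1>>CCOc1ccc([C:5]#[N+:9][S-:2])cc1.O=[C:3]=[O:4]` are C5-O4 and S2-C3; no bond has to be made between atoms that start apart, and what changes beyond these two is the order of C5-N9 and C3-O4. The reactant `CCOc1ccc(-[c:5]2[n:9][s:2][c:3](=O)[o:4]2)cc1` is a benzene ring with an ethoxy group para to a five-membered ring that holds two carbons, one nitrogen, one sulfur and one oxygen. Going round that ring, C5 carries the aryl group and is joined to N9 and O4, N9 is joined to S2, S2 is joined to C3, and C3, which bears the carbonyl oxygen, is joined to O4. Cutting C5-O4 and S2-C3 divides the ring into two parts, one of three ring atoms and one of two. The part with two ring atoms is C3 and O4. The carbonyl oxygen stays on C3 and becomes the second oxygen of `O=[C:3]=[O:4]`, carbon dioxide, and C3-O4 rises to a double bond. The part with three ring atoms is the chain of C5, N9 and S2, still attached to the aryl group, and it stands as `CCOc1ccc([C:5]#[N+:9][S-:2])cc1`, a nitrile sulfide. In that structure C5-N9 is drawn as a triple bond, N9 bears a formal positive charge and S2 a formal negative charge, whereas the reactant as drawn carries no formal charges. O4 starts with the two neighbours C3 and C5 and ends with C3 alone. S2 starts with the two neighbours N9 and C3 and ends with N9 alone. The bonds of the ethoxy group and of the benzene ring stay as drawn. Read in reverse, the chain ends C5 and S2 attach to O4 and C3 of carbon dioxide. How high is the barrier to this ring cleavage?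

Each number in a solvent rests on single points at the gas-phase geometries, in electronic energy at B3LYP-D3(BJ)/def2-SVP, and is set against the gas phase; the barrier is counted from the minimum at the reactant end of the path; up to 0.5 kcal/mol counts as about the same. The calculation finds a barrier of 33.2 kcal/mol in the gas phase. In the conductor-like model acetonitrile lowers the barrier by 2.0 kcal/mol and toluene lowers it by 1.0 kcal/mol. In SMD acetonitrile lowers the barrier by 2.3 kcal/mol and toluene lowers it by 1.3 kcal/mol. The conductor-like model and SMD lie within 0.5 kcal/mol of each other in the barrier, for each solvent. By charge is meant the IAO charge. The labelled atoms are C5, N9, S2, C3 and O4, the five atoms of the ring as drawn in the reactant, and the bonds that change at them are C5-O4 and S2-C3, which break, and C5-N9 and C3-O4, drawn as a triple and a double bond on the product side. Signs aside, the labelled atoms bear 0.20 e less charge at the transition state than at the reactant end of the path. Of every 100 steps computed alike whose labelled atoms bear over 0.10 e less charge, signs aside, at the transition state, acetonitrile in the conductor-like model lowers the barrier in 31, leaves it about the same in 37 and raises it in 32: this step is one of the 31 with the lower barrier; in SMD acetonitrile lowers this step's barrier. B3LYP-D3(BJ)/def2-SVP puts this step's gas-phase barrier too low: on the same geometries ωB97M-V/def2-TZVP gives 40.2 kcal/mol.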